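Stand with me at the reactant end of the path, where the two partners lie side by side and every bond is still as drawn. One partner is `CC(C)(C)[N+:4](=[CH2:2])[O-:5]`. Look at its three reacting atoms: a methylene carbon C2, doubly bonded to N4, which bears a formal positive charge and the tert-butyl group, and O5 on N4 with a formal negative charge. The other partner is `CO[C:6]#[CH:8]`, an alkyne in which C6 carries the methoxy group and C8 carries a hydrogen.

What has to happen to reach `CO[C:6]1=[CH:8][O:5][N:4](C(C)(C)C)[CH2:2]1`? Read it off the drawings. C2-C6 forms and O5-C8 forms. C2-N4 drops to a single bond, and the triple bond between the alkyne carbons becomes the double bond of the product. The product ring holds five atoms, and the formal charges are gone.

That leaves you with questions which the drawings cannot answer. Where on the path does the transition state lie? How high is it? How far has each of the two new bonds come at a given place on the way?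

You need two conventions for the walk. For the bonds, bond orders are Wiberg bond orders in the IAO basis and charges are IAO charges. For the energies, the level is B3LYP-D3(BJ)/def2-SVP in the gas phase and the energies are given in electronic energy, unless something else is named; a barrier is counted from the complex of the two partners.

Now set out from the reactant end. Where does the top of the climb stand? In the calculation, the transition state comes at 36% of the stretch of the path in which the bonds change. There the reacting atoms form a ring of five atoms, and judged by how far the bond changes have come, the transition state is early. How high is it? The optimised saddle point stands for a barrier of 15.9 kcal/mol in electronic energy above the complex of the two partners at B3LYP-D3(BJ)/def2-SVP in the gas phase. On the same geometry the second method yields a barrier of 19.2 kcal/mol in electronic energy above the complex of the two partners at ωB97M-V/def2-TZVP//B3LYP-D3(BJ)/def2-SVP in the gas phase.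

Walk on past the top and keep your eye on the two contacts that close the ring, the carbon-carbon one and the oxygen-carbon one. Ask of each how long it is and what its bond order has become. Around the middle of the stretch, at 51% of the stretch of the path in which the bonds change the electronic energy at B3LYP-D3(BJ)/def2-SVP in the gas phase is 11.4 kcal/mol above the complex of the two partners, with C2-C6 at 1.87 Å (bond order 0.63), O5-C8 at 2.13 Å (0.47).

Can you also say where each of the two new bonds passes the midpoint of its own change? The computed bond orders locate both places: C2-C6 reaches half of its change at 44% of the stretch of the path in which the bonds change, and O5-C8 reaches half of its change at 55% of that stretch.

Is there any resting place on the way, an intermediate between the two ends? According to the computed profile, the path has a single stage.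

What remains is the product end. Look once again at the same two contacts, now as ring bonds of the heterocycle, and at the energy relative to where you started. Close to the end of the walk, at 98% of the stretch of the path in which the bonds change the electronic energy at B3LYP-D3(BJ)/def2-SVP in the gas phase is 32.0 kcal/mol below the complex of the two partners, with C2-C6 at 1.52 Å (bond order 0.96), O5-C8 at 1.48 Å (0.95).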